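Let us start with what is drawn. The reactant is `CC(N)(C(N)=O)C(N)=O`, with labels `C[C:5](N)([C:6](N)=[O:4])[C:8](N)=O`. C5 is a quaternary carbon that carries a methyl group, an amino group and two primary amide groups. One amide has C6 as its carbonyl carbon and O4 as its oxygen; the other has C8 as its carbonyl carbon. The product is `C/[C:5](N)=[C:6](/N)[O:4][C:8](N)=O`. Reading one drawing against the other, C5-C8 breaks and C8-O4 forms, so the carbamoyl group leaves carbon and ends up on oxygen. Meanwhile C5-C6 rises to a double bond and C6-O4 drops to a single bond. The reacting atoms C5, C6, O4 and C8 make a ring of four atoms at the transition state.

What would one say from the drawings alone? The forecaster reasoned that the substituents on C5 should leave its link to the migrating carbon weak. It thought that the amino group and the neighbouring amide would support the growing double bond. The forecaster pictured the migrating group as a soft acyl cation that its own nitrogen would steady while it slides toward the oxygen. From this the forecaster concluded that cleavage should run ahead of the new carbon-oxygen bonding. It expected the transition state to be late. The forecaster assumed that a shift across four centres would be costly in itself, but it expected the support of both fragments to keep the barrier under that of unassisted cases. It also expected one smooth stage with no hidden intermediate.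

Now we walk the path, and we need conventions on the board. For what follows, energies are given in electronic energy at B3LYP-D3(BJ)/def2-SVP in the gas phase, unless something else is named, and a barrier is counted from the minimum at the reactant end of the path. Also, the charges are IAO charges and the bond orders are of Wiberg's kind, in the IAO basis.

We watch the two bonds at C8, the old one to carbon and the new one to oxygen. At our chosen stop on the reactant side, 26% into the stretch of the path in which the bonds change, the electronic energy at B3LYP-D3(BJ)/def2-SVP in the gas phase stands at 48.7 kcal/mol above the minimum at the reactant end of the path; C8-O4 is 2.01 Å long (bond order 0.15), C5-C8 is 1.85 Å long (0.71).

Where do these two bonds pass their midpoints? For the new bond, C8-O4 is half changed at 53% of the stretch of the path in which the bonds change. For the old bond, C5-C8 is half changed at 48% of that stretch. On the sequence of the two, the blind forecast that C5-C8 would change before C8-O4 along the path stays open: the calculation does not settle it.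

Next we ask where the top sits. In the calculation, the transition state comes at 56% of the stretch of the path in which the bonds change. The blind forecast that the transition state would be late does not hold: judged by how far the bond changes have come, the transition state is central.

How high is that top? The path's own level gives a barrier in electronic energy above the minimum at the reactant end of the path at B3LYP-D3(BJ)/def2-SVP in the gas phase that comes to 71.9 kcal/mol. On the same geometries, the second level yields a barrier in electronic energy above the minimum at the reactant end of the path at ωB97M-V/def2-TZVP//B3LYP-D3(BJ)/def2-SVP in the gas phase that comes to 72.2 kcal/mol. As for the height, the blind forecast of 38.0 kcal/mol for the barrier in electronic energy above the minimum at the reactant end of the path at B3LYP-D3(BJ)/def2-SVP in the gas phase lies 33.9 kcal/mol under the calculated value.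

Beyond the top we keep our eyes on the same two distances, now with C8 on the oxygen side. At the product end of the stretch, 99% into the stretch of the path in which the bonds change, the electronic energy at B3LYP-D3(BJ)/def2-SVP in the gas phase stands at 51.5 kcal/mol above the minimum at the reactant end of the path; C8-O4 is 1.41 Å long (bond order 0.91), C5-C8 is 2.57 Å long (0.02).

One question is left on the board: how many stages does the path have? Here the blind forecast that the path would run in one stage holds: along the path the bonds change in one stage.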